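Start with the groups around the atoms that react. In `C=C/[CH:3]=[N+:4](/C)[O-:9]`, C3 carries a vinyl group and one hydrogen, N4 carries a methyl group and the formal positive charge, and O9 carries the formal negative charge. In `C1C[C:6](=[O:2])C1`, the carbonyl carbon C6 sits in a four-membered ring and holds O2 by a double bond. On the other side of the arrow stands `C=C[C@H:3]1[N:4](C)[O:9][C:6]2(CCC2)[O:2]1`.

Reading across the drawing, two bonds form, C3-O2 and O9-C6. C3-N4 drops to a single bond, and so does O2-C6. The vinyl group stays on C3, the methyl group stays on N4, and the formal charges are gone. The drawn product holds a new ring of five atoms, and C6 belongs to this ring and to the four-membered ring.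

As drawn, from left to right, this step is a 1,3-dipolar cycloaddition of a nitrone to a carbonyl group.

At the saddle point the reacting atoms form a ring of five atoms. The saddle point and the minima on both sides were optimised at B3LYP-D3(BJ)/def2-SVP, and every other level here is a single point on those structures. For this step there are three levels to read. How high is the barrier at the level of the geometry? What does the number become at PBE0-D3(BJ)/def2-SVP, with the same basis set and another functional? And what does it become at PBE0-D3(BJ)/def2-TZVP, where the basis set changes as well? The same questions apply to the reaction energy.

For everything that comes next, energies are given in electronic energy at B3LYP-D3(BJ)/def2-SVP in the gas phase, unless something else is named, and a barrier is counted from the separated molecules.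

The climb to the saddle point comes out as a barrier in electronic energy above the separated molecules at B3LYP-D3(BJ)/def2-SVP in the gas phase that comes to 10.0 kcal/mol. For the whole step from the two partners to the ring, the calculation has a -9.4 kcal/mol reaction energy in electronic energy between the separate, relaxed molecules of the two sides at B3LYP-D3(BJ)/def2-SVP in the gas phase.

Now keep the structures and take the other functional. The saddle point then stands at a barrier in electronic energy above the separated molecules at PBE0-D3(BJ)/def2-SVP//B3LYP-D3(BJ)/def2-SVP in the gas phase that comes to 8.2 kcal/mol. Set against B3LYP-D3(BJ)/def2-SVP, PBE0-D3(BJ)/def2-SVP//B3LYP-D3(BJ)/def2-SVP lowers the barrier, counted from the separated molecules, by 1.8 kcal/mol, both in electronic energy in the gas phase. The two ends of the step come out with a -15.5 kcal/mol reaction energy in electronic energy between the separate, relaxed molecules of the two sides at PBE0-D3(BJ)/def2-SVP//B3LYP-D3(BJ)/def2-SVP in the gas phase.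

The last single points keep that functional and change the basis set. Here the saddle point stands at a barrier in electronic energy above the separated molecules at PBE0-D3(BJ)/def2-TZVP//B3LYP-D3(BJ)/def2-SVP in the gas phase that comes to 12.4 kcal/mol. Set against B3LYP-D3(BJ)/def2-SVP, PBE0-D3(BJ)/def2-TZVP//B3LYP-D3(BJ)/def2-SVP raises the barrier, counted from the separated molecules, by 2.4 kcal/mol, both in electronic energy in the gas phase. For the two ends of the step, these single points give a -10.6 kcal/mol reaction energy in electronic energy between the separate, relaxed molecules of the two sides at PBE0-D3(BJ)/def2-TZVP//B3LYP-D3(BJ)/def2-SVP in the gas phase.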